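The first partner, `[CH:1]#[N+:3][NH-:9]`, is a chain of three heavy atoms: a terminal carbon C1 that carries one hydrogen, a central nitrogen N3 drawn with a positive formal charge, and a terminal nitrogen N9 that carries one hydrogen and a negative formal charge. The second partner, `[CH2:7]=[CH:4]NC(C)=O`, is an alkene whose two carbons differ in what they bear. C7 is an unsubstituted methylene end; C4 carries one hydrogen and the nitrogen of an acetamide group. With its labels the reaction is `[CH:1]#[N+:3][NH-:9].CC(=O)N[CH:4]=[CH2:7]>>CC(=O)N[C@@H:4]1[NH:9][N:3]=[CH:1][CH2:7]1`.

In the product `CC(=O)N[C@H:4]1[CH2:7][CH:1]=[N:3][NH:9]1`, C1 is joined to C7 and N9 is joined to C4, so a ring of five atoms closes. The amide nitrogen stays outside that ring as a substituent on C4, which becomes a stereocentre. Two bonds form: C1-C7 is a new bond between two carbons, and N9-C4 is a new bond between the charged nitrogen and the substituted alkene carbon. As drawn, C1-N3 goes from triple to double, and C7-C4 drops to a single bond. At the transition state the reacting atoms form a ring of five atoms.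

The drawings leave several things open. Where on the path does the energy reach its top, and how high is that top? How long are the two new bonds there? Do the two bonds close side by side, or one after the other?

Two conventions are needed to read the answers. For the energies, unless something else is named, an energy here is an electronic energy at B3LYP-D3(BJ)/def2-SVP in the gas phase, and a barrier is counted from the complex of the two partners. For the bonding, the bond orders are of Wiberg's kind, in the IAO basis.

The place to look at is the top of the profile, and there the two distances across the gap between the partners. In the calculation, 29% into the stretch of the path in which the bonds change, the electronic energy at B3LYP-D3(BJ)/def2-SVP in the gas phase stands at 13.9 kcal/mol above the complex of the two partners; C1-C7 is 2.24 Å long (bond order 0.29), N9-C4 is 2.54 Å long (0.17). The climb to this point is a 13.9 kcal/mol barrier in electronic energy above the complex of the two partners at B3LYP-D3(BJ)/def2-SVP in the gas phase. A single-point energy on the same geometry gives a 14.9 kcal/mol barrier in electronic energy above the complex of the two partners at ωB97M-V/def2-TZVP//B3LYP-D3(BJ)/def2-SVP in the gas phase.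

The next thing to look at is how each new bond changes over the whole stretch, which is a separate matter from its state at one point. The computed bond orders, followed from the reactant end to the product end, settle the sequence: along the path N9-C4 lags behind C1-C7.

What remains is the product end of the stretch. There the two contacts are bonds of the ring, and the energy is set against the same zero as the barrier. At that end of the computed path, 100% into the stretch of the path in which the bonds change, the electronic energy at B3LYP-D3(BJ)/def2-SVP in the gas phase stands at 42.5 kcal/mol below the complex of the two partners; C1-C7 is 1.52 Å long (bond order 1.00), N9-C4 is 1.65 Å long (0.88).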